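Bonds to make, by label, for `FC(F)/[CH:2]=[CH:9]/[CH:6]=[CH:3]/CCCC[CH:8]=[CH2:4]>>FC(F)[C@@H:2]1[CH2:4][C@H:8]2CCCC[C@@H:3]2[CH:6]=[CH:9]1`: C3-C8 and C2-C4, both new on the product side, and no pair of atoms joined in the reactant comes apart.

As drawn, from left to right, this step is an intramolecular Diels-Alder reaction.

The reactant is an open chain with two unsaturated parts: a diene whose double bonds are C9-C2 and C3-C6, and a terminal alkene whose double bond is C8-C4. C2, one end of the diene, bears a difluoromethyl group and one hydrogen. C3, the other end, bears one hydrogen and a tether of four methylene groups that ends at C8. C8 bears one hydrogen, and C4 is a methylene end. C9 and C6 are the inner diene carbons, each with one hydrogen.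

On the product side, C9-C2, C3-C6 and C8-C4 each drop to a single bond, and C6-C9 rises to a double bond. The product is a bicycle of two six-membered rings sharing C3-C8. One ring holds C2, C4, C8, C3, C6 and C9; the other holds C3, C8 and the four tether carbons. The difluoromethyl group now stands on ring carbon C2, and the product as drawn fixes the configuration at C2, C3 and C8.

Electronic energies in the gas phase are used throughout; by reaction energy is meant the difference between the reactant and the product, each at its lowest located minimum; the two levels differ in how the energy is computed, not in the structures: the geometries are those of B3LYP-D3(BJ)/def2-SVP.

For this step the calculation gives a reaction energy of -35.9 kcal/mol at B3LYP/def2-SVP and of -43.3 kcal/mol at B3LYP-D3(BJ)/def2-SVP, a shift of -7.4 kcal/mol.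

Over 360 counted steps of this class, the shift has a median of -5.7 kcal/mol, eight of ten from -7.7 kcal/mol to -2.5 kcal/mol; this step is among those counted and lies inside that span.

With a further step of this class in hand, the reaction energy at B3LYP-D3(BJ)/def2-SVP is estimated as the one at B3LYP/def2-SVP less 5.7 kcal/mol, usually to within 3.2 kcal/mol (how far that span reaches from its median); it is the shift's spread that the margin measures: how near either level comes to the true value is another matter.

For this step the rule yields -35.9 kcal/mol less 5.7 kcal/mol, that is -41.6 kcal/mol; the calculation at B3LYP-D3(BJ)/def2-SVP has -43.3 kcal/mol, 1.7 kcal/mol away, inside the margin.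

How often such an estimate holds was counted on some computed cases of the class; for further cases it may hold less often.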